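On the left of the drawing, a pyridine ring and an oxygen atom sit on one sulfur, and a methyl group sits on the neighbouring sulfur: `c1cncc([S@@:1]([S:2][CH3:4])=[O:5])c1>>[CH2:4]=[S:2].c1cncc([S:1][OH:5])c1`. The step drawn here, read from left to right, is a syn elimination of a thiosulfinate over five centres, giving a thiocarbonyl compound and a sulfenic acid.

In the reactant `[CH3:4][S:2][S@@:1](=[O:5])c1cccnc1`, S1 carries three groups: O5, S2 and the pyridine ring, joined at the third ring position counted from the nitrogen. S1 is drawn with a defined configuration. C4, the methyl carbon, has three hydrogens, and H4 is one of them. The product side holds two separate molecules. The thiocarbonyl compound `[CH2:4]=[S:2]` consists of C4 and S2, with two hydrogens on C4. The sulfenic acid `[OH:5][S:1]c1cccnc1` has the pyridine ring on S1, and O5 on S1 bears H4. One new bond appears, H4-O5. Two bonds are gone: H4-C4, as H4 passes from C4 to O5, and S2-S1, which parts the two sulfur atoms. C4-S2, single in the reactant, rises to a double bond. The link between S1 and O5 is drawn double in the reactant and single in the sulfenic acid. S1 has a stereo mark in the reactant and none in the sulfenic acid, where its two neighbours are the ring carbon and O5.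

The two levels differ in how the energy is computed, not in the structures: the geometries are those of B3LYP-D3(BJ)/def2-SVP; each reaction energy is taken between the separate, relaxed molecules of the two sides; the energies are electronic, in the gas phase. At B3LYP/def2-SVP this step's reaction energy is 12.8 kcal/mol; at B3LYP-D3(BJ)/def2-SVP it is 19.6 kcal/mol; the shift is +6.8 kcal/mol. Among the 96 steps counted for this class, shifts run from +6.2 kcal/mol to +8.9 kcal/mol in eight cases of ten, with a median of +7.7 kcal/mol; among those counted, this step lies inside that span. For a further step in this class, the reaction energy at B3LYP-D3(BJ)/def2-SVP is estimated as the one at B3LYP/def2-SVP plus 7.7 kcal/mol; 1.5 kcal/mol is the margin, as far as that span reaches from the median; such a margin covers the move from one level to the other and says nothing of the error left at the second. Applied to this step, the rule turns 12.8 kcal/mol into 20.5 kcal/mol (plus 7.7 kcal/mol); at B3LYP-D3(BJ)/def2-SVP the calculation gives 19.6 kcal/mol, a gap of 0.9 kcal/mol, inside the margin; without the median shift the two values lie 6.8 kcal/mol apart.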